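`C[C:7](C)=[CH:2][CH2:8][O:6][S@@:1](=O)c1ccccc1Cl`

The ring to keep in view has five atoms at the transition state: S1, O6, C8, C2 and C7. Here is the step as drawn: `C[C:7](C)=[CH:2][CH2:8][O:6][S@@:1](=O)c1ccccc1Cl>>C[C:7](C)([CH:2]=[CH2:8])[S:1](=O)(c1ccccc1Cl)=[O:6]`. Reading it off the drawing: in the reactant, O6 links S1 to the methylene end C8, C2 is the alkene carbon next to C8, and C7 is the other alkene carbon, with two methyl groups on it. S1 also holds a second oxygen and the chlorophenyl ring, and both stay attached. The new bond C7-S1 forms and C8-O6 breaks. C2-C8 rises to a double bond, C7-C2 drops to a single bond, and O6-S1 rises to a double bond. In the product, C7 carries S1, C2 and both methyl groups, and S1 holds two doubly bonded oxygens.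

As drawn, from left to right, this step is a [2,3] rearrangement of an allyl sulfinate to an allyl sulfone.

Three things are open. How high is the saddle point? How much does that height depend on the level of theory, with the structures held fixed? Where does the step end, relative to where it began?

One saddle point can carry several barrier numbers, all correct, so I need to pin down which one I quote. Here the level is ωB97M-V/def2-TZVP//B3LYP-D3(BJ)/def2-SVP in the gas phase, energies are told in electronic energy and a barrier is measured from the reactant at its lowest located minimum, save where something else is named. The height of the saddle point then comes out as a barrier of 32.8 kcal/mol above the reactant at its lowest located minimum, in electronic energy at ωB97M-V/def2-TZVP//B3LYP-D3(BJ)/def2-SVP in the gas phase.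

Next I hold the geometries fixed and change only the level. One set of structures, the saddle point and the minima on both sides as optimised at B3LYP-D3(BJ)/def2-SVP, gives a barrier in electronic energy above the reactant at its lowest located minimum in the gas phase of 30.4 kcal/mol at B3LYP-D3(BJ)/def2-SVP, 29.9 kcal/mol at B3LYP-D3(BJ)/6-31G(d), 34.5 kcal/mol at M06-2X/def2-TZVP, 28.0 kcal/mol at PBE0-D3(BJ)/def2-TZVP and 32.8 kcal/mol at ωB97M-V/def2-TZVP. Each of the other levels also has a shift against the one that produced the geometries, and I note them one at a time so I can find them again. Taking the pairs in turn, in electronic energy in the gas phase, the change from B3LYP-D3(BJ)/def2-SVP to B3LYP-D3(BJ)/6-31G(d)//B3LYP-D3(BJ)/def2-SVP moves the barrier, counted from the reactant at its lowest located minimum, by 0.5 kcal/mol: the two values count as about the same. For the next pair, in electronic energy in the gas phase, the change from B3LYP-D3(BJ)/def2-SVP to M06-2X/def2-TZVP//B3LYP-D3(BJ)/def2-SVP raises the barrier, counted from the reactant at its lowest located minimum, by 4.1 kcal/mol. For the third, in electronic energy in the gas phase, the change from B3LYP-D3(BJ)/def2-SVP to PBE0-D3(BJ)/def2-TZVP//B3LYP-D3(BJ)/def2-SVP lowers the barrier, counted from the reactant at its lowest located minimum, by 2.4 kcal/mol.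

That leaves the end of the path. The step has a reaction energy of -5.2 kcal/mol between the minima at the two ends of the path, in electronic energy at ωB97M-V/def2-TZVP//B3LYP-D3(BJ)/def2-SVP in the gas phase. The same step has a reaction energy of 7.2 kcal/mol between the minima at the two ends of the path, in electronic energy at B3LYP-D3(BJ)/def2-SVP in the gas phase.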